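`[H]/[N:7]=[C:1](\C#C)C[CH2:2][NH2:4]`

The bonds change within a ring of six atoms at the saddle point: N7, C1, H2, C2, N4 and H4. The step is `[H]/[N:7]=[C:1](\C#C)C[CH2:2][NH2:4]>>[H]/[N:4]=[CH:2]/C[CH:1](C#C)[NH2:7]`. In the reactant `[H]/[N:7]=[C:1](\C#C)C[CH2:2][NH2:4]` the imine carbon C1 carries an ethynyl group and is double-bonded to N7. A methylene group links C1 to C2, and C2 bears the amino nitrogen N4. Two hydrogen atoms change places. H2 leaves C2, so C2-H2 breaks, and it arrives at the imine carbon, where C1-H2 forms. H4 leaves the amino nitrogen, so N4-H4 breaks, and it arrives at the imine nitrogen, where N7-H4 forms. Along with these transfers C2-N4 rises to a double bond and C1-N7 drops to a single bond. The product `[H]/[N:4]=[CH:2]/C[CH:1](C#C)[NH2:7]` is thus again an imine with an amine two carbons away, but the two functions have exchanged their positions: the imine now stands at the chain end, at C2, and the amino group stands on C1 next to the ethynyl group.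

Two questions are open. How high is the saddle point of this double hydrogen transfer? How does the computed number differ when the level of theory is changed on fixed structures? An energy needs a convention: barriers are counted from the minimum at the reactant end of the path; unless something else is named they are given in electronic energy, in the gas phase, at B3LYP-D3(BJ)/def2-SVP. That level is also the one at which the saddle point and the two minima were optimised; each of the other levels is a single-point evaluation on those structures.

For the barrier, on the geometries optimised at B3LYP-D3(BJ)/def2-SVP, the saddle point's and those of the minima on both sides, the barrier in electronic energy above the minimum at the reactant end of the path in the gas phase comes to 58.9 kcal/mol at B3LYP-D3(BJ)/def2-SVP, 59.8 kcal/mol at B3LYP/def2-SVP, 65.7 kcal/mol at M06-2X/def2-TZVP and 65.9 kcal/mol at ωB97M-V/def2-TZVP.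

The reaction energy is treated in the same way. The geometry's own level yields a 4.1 kcal/mol reaction energy in electronic energy between the minima at the two ends of the path at B3LYP-D3(BJ)/def2-SVP in the gas phase. Next stands a 4.3 kcal/mol reaction energy in electronic energy between the minima at the two ends of the path at B3LYP/def2-SVP//B3LYP-D3(BJ)/def2-SVP in the gas phase. The third level returns a 2.4 kcal/mol reaction energy in electronic energy between the minima at the two ends of the path at M06-2X/def2-TZVP//B3LYP-D3(BJ)/def2-SVP in the gas phase, and the fourth returns a 2.2 kcal/mol reaction energy in electronic energy between the minima at the two ends of the path at ωB97M-V/def2-TZVP//B3LYP-D3(BJ)/def2-SVP in the gas phase.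

The shifts of the barrier against the geometry's own level come in the same order of levels. Going from B3LYP-D3(BJ)/def2-SVP to B3LYP/def2-SVP//B3LYP-D3(BJ)/def2-SVP, in electronic energy in the gas phase, moves the barrier, counted from the minimum at the reactant end of the path, by 0.9 kcal/mol, which counts as about the same. Going from B3LYP-D3(BJ)/def2-SVP to M06-2X/def2-TZVP//B3LYP-D3(BJ)/def2-SVP, in electronic energy in the gas phase, raises the barrier, counted from the minimum at the reactant end of the path, by 6.8 kcal/mol. Going from B3LYP-D3(BJ)/def2-SVP to ωB97M-V/def2-TZVP//B3LYP-D3(BJ)/def2-SVP, in electronic energy in the gas phase, raises the barrier, counted from the minimum at the reactant end of the path, by 7.0 kcal/mol.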